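A: Here is the structure: `[c:8]1(c[nH]c2ccc(Cl)cc12)-[c:7]1[c:4](-[c:10]2[c:2]3c([nH][cH:1]2)ccc(Cl)[cH:5]3)[c:9](C(=[O:6])OC)[nH]c1`. Start and end of the path carry this same drawing.

B: Begin at the methyl ester. Its carbonyl oxygen is O6, and its carbonyl carbon hangs on C9, a member of a pyrrole ring.

A: Walk on round that ring from C9 and the next carbon is C4. It carries C10, a member of the five-membered ring of a chloroindole, with the chlorine out on the benzene ring. The bond C4-C10 is the moving part.

B: The other ring neighbour of C4 is C7, and a second chloroindole hangs there through C8. The far edge of the pyrrole holds its nitrogen, with a hydrogen on it, and a ring carbon with a hydrogen.

A: Both energies and geometries rest on the neural network potential OrbMol v2.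

B: What kind of motion are we following along C4-C10?

A: What happens here is a biaryl-type turn through the plane.

B: What flanks the bond on either side?

A: Next to the axis, C2 belongs to a fused ring, C1 bears a hydrogen, C9 bears an acyl carbon and C7 bears an aryl ring.

B: Which edges pass each other, and how far do the rings stand from the plane along the way?

A: In the flat form C9 lines up with C1, and C7 with C2. In the first minimum the twist of one ring against the other is about 45°, at the transition state 2°, in the second minimum about 45°.

B: How near does the ester oxygen come to H1 on the indole?

A: At the saddle point, where C9 meets C1, O6···H1 is down to 1.91 Å.

B: And on the opposite edge, where the second indole sits against H5?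

A: On the edge where C7 faces C2, the closest contact at the transition state is C8···H5 at 2.25 Å.

B: Does the bond itself respond, and the angle at C10?

A: At the transition state C4-C10 comes to 1.48 Å; it is 1.46 Å in the first minimum and 1.46 Å in the second minimum. The angle C4-C10-C1 goes from 127° in the first minimum to 122° at the saddle point and to 127° in the second minimum.

B: Does the neighbouring indole stay put during all this?

A: The group joined through C7-C8 turns as well.

B: What about the energies?

A: Counting starts at the first minimum, in gas-phase electronic energy, where nothing else is named.

B: The passage costs a barrier of 9.9 kcal/mol in electronic energy.

A: The path was followed from one starting conformer.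

B: The same crossing takes 10.9 kcal/mol as the free energy of activation at 298 K (low modes treated after Grimme).

A: Counted from the start, the final form is 1.1 kcal/mol higher in electronic energy. The final form then faces a return barrier of 8.8 kcal/mol in electronic energy.

B: The free energy of the step at 298 K comes to 0.9 kcal/mol.

A: The potential approximates ωB97M-V with def2-TZVPD.

B: What about the other passage, the one that brings C9 past C2?

A: The passage with C9 facing C2 was not computed.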